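Start with the groups around the reacting atoms of `C[C:6](=[CH2:8])[O:1][CH2:2]/[CH:5]=[CH:7]/c1ccccc1`. C6 carries a methyl group, the ether oxygen O1 and the methylene end C8. O1 is joined to the methylene C2, C2 to C5, and C7 bears the phenyl ring. To reach `C[C:6]([CH2:8][C@@H:7](c1ccccc1)[CH:5]=[CH2:2])=[O:1]`, C8-C7 forms and O1-C2 breaks. C6-O1 rises to a double bond and so does C2-C5, while C8-C6 drops to a single bond, as does C5-C7. In the calculation the reacting atoms form a ring of six atoms at the transition state, a chair.

The forecaster reasoned that the methyl group on C6 should help mildly. It reasoned that the phenyl ring is conjugated with the C5-C7 double bond at the start and that this conjugation would be lost in the product. The barrier was therefore expected to lie somewhat above that of an unsubstituted allyl vinyl ether, with some relief expected from delocalisation into the ring on the way. For the reaction energy, the forecaster argued that turning an enol ether into a ketone should pay for the lost conjugation, so heat release was expected.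

Now the energies need a convention: energies are given in electronic energy at ωB97M-V/def2-TZVP//B3LYP-D3(BJ)/def2-SVP in the gas phase, unless something else is named, and a barrier is counted from the reactant at its lowest located minimum. For the climb to the chair saddle point the calculation finds a barrier of 32.3 kcal/mol in electronic energy above the reactant at its lowest located minimum at ωB97M-V/def2-TZVP//B3LYP-D3(BJ)/def2-SVP in the gas phase. On this height, the blind forecast of 29.0 kcal/mol for the barrier in electronic energy above the reactant at its lowest located minimum at ωB97M-V/def2-TZVP//B3LYP-D3(BJ)/def2-SVP in the gas phase was 3.3 kcal/mol too low. Across the whole step the computed balance is a reaction energy in electronic energy between the separate, relaxed molecules of the two sides at ωB97M-V/def2-TZVP//B3LYP-D3(BJ)/def2-SVP in the gas phase that comes to -17.5 kcal/mol. The blind forecast of -17.0 kcal/mol for the reaction energy in electronic energy between the separate, relaxed molecules of the two sides at ωB97M-V/def2-TZVP//B3LYP-D3(BJ)/def2-SVP in the gas phase was 0.5 kcal/mol too high, which counts as a hit.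

That same saddle point can be quoted in other kinds of energy. Zero-point energy is the vibrational energy that a molecule keeps even at absolute zero. Once it is included, going from electronic energy to electronic energy with zero-point energy at B3LYP-D3(BJ)/def2-SVP in the gas phase lowers the barrier, counted from the reactant at its lowest located minimum, by 1.4 kcal/mol. Next in line is a barrier of 30.5 kcal/mol in enthalpy above the reactant at its lowest located minimum at ωB97M-V/def2-TZVP//B3LYP-D3(BJ)/def2-SVP in the gas phase. With the harmonic treatment, going from electronic energy to free energy (harmonic, 1 atm) at B3LYP-D3(BJ)/def2-SVP in the gas phase moves the barrier, counted from the reactant at its lowest located minimum, by 0.1 kcal/mol, which counts as about the same. Handling the soft vibrations separately leaves a barrier of 31.7 kcal/mol in free energy (low modes after Grimme, 1 atm) above the reactant at its lowest located minimum at ωB97M-V/def2-TZVP//B3LYP-D3(BJ)/def2-SVP in the gas phase. At the other standard state the result is a barrier of 31.7 kcal/mol in free energy (low modes after Grimme, 1 M) above the reactant at its lowest located minimum at ωB97M-V/def2-TZVP//B3LYP-D3(BJ)/def2-SVP in the gas phase.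

What remains is the starting point of the count. Followed back from the saddle point, the path ends in a minimum of its own, and from there one obtains a barrier of 28.7 kcal/mol in electronic energy above the minimum at the reactant end of the path at ωB97M-V/def2-TZVP//B3LYP-D3(BJ)/def2-SVP in the gas phase.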